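Question: for the endo addition of `C=CC=O` to `CC1=CC=CC1`, with the aldehyde carbonyl group s-cis to the reacting double bond beside it, what does "the barrier" mean, and how does its value depend on the kind of energy and on the starting point of the count?

Read the structures as drawn. In `C[C:6]1=[CH:2][CH:9]=[CH:5]C1` the methyl group sits on C6, one end of the diene unit; the other end, C5, carries only hydrogen and is joined to the ring methylene. In `O=C[CH:4]=[CH2:1]` the aldehyde group sits on C4, while C1 is a plain methylene end. C6-C1 forms and C5-C4 forms. C2-C9 rises to a double bond, and C6-C2, C9-C5 and C1-C4 each drop to a single bond. The reacting atoms form a ring of six atoms at the transition state, and the product is the bicycle `C[C@]12C=C[C@H](C1)[C@@H](C=O)C2`.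

The forecaster reasoned that the aldehyde group pulls electron density out of the alkene and that the methyl group pushes density into the diene. Both effects were expected to ease the addition. The forecaster thought that the endo arrangement helps and that the s-cis form costs something, so the two should roughly cancel. The barrier should then be that of an ordinary activated addition to a rigid cyclic diene. For the reaction energy, the forecaster argued that turning two pi bonds into two sigma bonds should release energy, and that the bridge and the lost conjugation of the enal should temper it.

For every energy below, the level is ωB97M-V/def2-TZVP//B3LYP-D3(BJ)/def2-SVP in the gas phase and the energies are given in electronic energy, unless something else is named; a barrier is counted from the separated molecules. On that convention the saddle point stands at a barrier of 12.5 kcal/mol in electronic energy above the separated molecules at ωB97M-V/def2-TZVP//B3LYP-D3(BJ)/def2-SVP in the gas phase. The height of the climb: the blind forecast of 21.0 kcal/mol for the barrier in electronic energy above the separated molecules at ωB97M-V/def2-TZVP//B3LYP-D3(BJ)/def2-SVP in the gas phase was 8.5 kcal/mol too high. Across the whole step the calculation finds a reaction energy in electronic energy between the separate, relaxed molecules of the two sides at ωB97M-V/def2-TZVP//B3LYP-D3(BJ)/def2-SVP in the gas phase that comes to -28.5 kcal/mol. The blind forecast of -30.0 kcal/mol for the reaction energy in electronic energy between the separate, relaxed molecules of the two sides at ωB97M-V/def2-TZVP//B3LYP-D3(BJ)/def2-SVP in the gas phase was 1.5 kcal/mol too low, which counts as a hit.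

Now the kind of energy, with the same saddle point. With zero-point energy included, the result is a barrier of 14.7 kcal/mol in electronic energy with zero-point energy above the separated molecules at ωB97M-V/def2-TZVP//B3LYP-D3(BJ)/def2-SVP in the gas phase. The enthalpy version is a barrier of 13.7 kcal/mol in enthalpy above the separated molecules at ωB97M-V/def2-TZVP//B3LYP-D3(BJ)/def2-SVP in the gas phase. The harmonic free energy yields a barrier of 27.9 kcal/mol in free energy (harmonic, 1 atm) above the separated molecules at ωB97M-V/def2-TZVP//B3LYP-D3(BJ)/def2-SVP in the gas phase. Treating the low modes after Grimme leaves a barrier of 28.1 kcal/mol in free energy (low modes after Grimme, 1 atm) above the separated molecules at ωB97M-V/def2-TZVP//B3LYP-D3(BJ)/def2-SVP in the gas phase. The standard state of a free energy for dissolved species is a fixed concentration of one mole per litre for each species, in place of a fixed gas pressure. Quoted for that state, the value is a barrier of 26.2 kcal/mol in free energy (low modes after Grimme, 1 M) above the separated molecules at ωB97M-V/def2-TZVP//B3LYP-D3(BJ)/def2-SVP in the gas phase.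

Finally the starting point. The two partners form a complex on the way to the saddle point, and counting from it gives a barrier of 15.1 kcal/mol in electronic energy above the complex of the two partners at ωB97M-V/def2-TZVP//B3LYP-D3(BJ)/def2-SVP in the gas phase.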